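Bonds to make and break, with the labels read off the drawn reaction: `CC(=O)O[C:4]1=[CH:9][C:3](=O)[C@H:1]1C#N>>CC(=O)O/[C:4]([CH:9]=[C:3]=O)=[CH:1]\C#N`. C3-C1 breaks. C3-C9 rises to a double bond. C4-C1 rises to a double bond. C9-C4 drops to a single bond. No new pair of atoms gets joined: one bond is lost, three others change order, and the four carbons stay linked in a row, C3 to C9 to C4 to C1.

The reactant is a cyclobutenone, a four-membered ring of C1, C3, C9 and C4. C3 carries the ring carbonyl oxygen, C4 carries the acetoxy group through its oxygen, C9 carries one hydrogen, and C1 carries one hydrogen and the cyano group. C1 is the one stereocentre as drawn. Neither structure carries a formal charge.

Bookkeeping on the drawn structures: two electron pairs shift round the ring, the pair of C3-C1 ending up as the second bond of C4-C1, and the second bond of C9-C4 ending up as the second bond of C3-C9.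

The product is an open chain. C3 is now a ketene carbon, double-bonded to C9 and to its oxygen. C4 keeps the acetoxy group and is double-bonded to C1. C1 keeps its hydrogen and the cyano group, and as an alkene carbon it is no stereocentre. The acetoxy and cyano groups keep all their own bonds as drawn.

How high is the saddle point between the ring and the open chain?

Energies are electronic, at B3LYP-D3(BJ)/def2-SVP; the barrier is counted from the minimum at the reactant end of the path; each number in a solvent rests on single points at the gas-phase geometries and is set against the gas phase; 0.5 kcal/mol or less counts as about the same. For this ring opening the calculation finds a barrier of 15.5 kcal/mol in the gas phase. The bond at issue is C3-C1, drawn between the ring carbonyl carbon and the carbon bearing the cyano group. The conductor-like model raises the barrier by 0.8 kcal/mol in acetonitrile and raises it by 0.4 kcal/mol in toluene: the second counts as about the same as in the gas phase. SMD raises the barrier by 1.3 kcal/mol in acetonitrile and raises it by 1.0 kcal/mol in toluene. The two continuum models part most for toluene: SMD gives a barrier 0.6 kcal/mol higher than the conductor-like model. By charge is meant the IAO charge. The labelled atoms are C1, C3, C4 and C9, the ring carbons of the drawn reactant, and at them C3-C1 breaks, C3-C9 and C4-C1 rise to double bonds, and C9-C4 drops to a single bond. The labelled atoms bear 0.24 e more charge, whatever its sign, at the transition state than at the reactant end of the path. Take 100 steps computed alike whose labelled atoms bear over 0.10 e more charge, signs aside, at the transition state: acetonitrile in the conductor-like model lowers the barrier in 64 of them, leaves it about the same in 20 and raises it in 16; this step is among the 16 with the higher barrier; in SMD acetonitrile raises this step's barrier.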